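The question: for the step `N#CC[CH:6]=[CH2:8].O=[N+]([O-])c1cccc([C:9](=[O:3])[O:1][OH:4])c1>>N#CC[C@H:6]1[CH2:8][O:4]1.O=[N+]([O-])c1cccc([C:9]([OH:3])=[O:1])c1`, how high is the barrier, and what does the transition state look like?

On seeing the structures, the forecaster thought that O4 would be handed to C6 and C8 at once. It reasoned that O4-O1 would stretch during that transfer and that H4 would begin to migrate from O4 to O3. The leaving fragment should then depart as a neutral carboxylic acid. The height of the barrier was thought to depend on two groups that pull in opposite directions. The forecaster argued that the nitro group on the ring would make the peroxy acid more electrophilic and would lower the barrier. It argued that the cyano group one carbon from the alkene would draw electron density out of the double bond, and that this would make the alkene a poorer nucleophile. That effect should raise the barrier relative to a simple monosubstituted alkene. The forecaster concluded that the two effects should be balanced against each other in a single figure for the barrier.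

For the shape of the transition state, the forecaster reasoned that oxygen transfer would be the rate-limiting event. It expected the carbon-oxygen bonds to be still long at that point and the proton to be still essentially on O4. The transition state should therefore lie early along the coordinate. C6-O4 at the substituted carbon was expected to remain long. The forecaster expected O4-H4 to be only slightly stretched from its equilibrium value, because the proton shift should happen mainly after the peroxide bond had broken.

The step drawn here, read from left to right, is an epoxidation of an alkene by a peracid (the Prilezhaev reaction). Partner A is `[CH2:8]=[CH:6]CC#N`, which bears C6 and C8, and partner B is `[O:3]=[C:9]([O:1][OH:4])c1cccc([N+](=O)[O-])c1`, which bears O1, O3, O4, C9 and H4. The drawing fixes which bonds change. C8-O4, C6-O4 and H4-O3 form, and O4-H4 and O4-O1 break. In the same step C8-C6 drops to a single bond, O1-C9 rises to a double bond and C9-O3 drops to a single bond. The first product carries a three-membered ring of two carbons and one oxygen. The cyano group and the nitro group stand unchanged on both sides of the drawing.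

What the step costs comes next. What follows is electronic energy at B3LYP-D3(BJ)/def2-TZVP on geometries from B3LYP-D3(BJ)/def2-SVP in the gas phase wherever nothing else is named, with each barrier counted from the separated molecules. The cost of reaching the saddle point can be divided between the two partners. The electronic distortion energy of partner B at B3LYP-D3(BJ)/def2-SVP in the gas phase, 27.6 kcal/mol, is larger than that of partner A, 2.2 kcal/mol. The 2.2 kcal/mol of electronic energy to distort partner A, the 27.6 kcal/mol of electronic energy to distort partner B and the electronic interaction energy of -16.3 kcal/mol between them add up to the barrier of 13.5 kcal/mol in electronic energy above the separated molecules at B3LYP-D3(BJ)/def2-SVP in the gas phase. For the final height, the calculation gives a 14.7 kcal/mol barrier in electronic energy above the separated molecules at B3LYP-D3(BJ)/def2-TZVP//B3LYP-D3(BJ)/def2-SVP in the gas phase. The blind forecast of 15.0 kcal/mol for the barrier in electronic energy above the separated molecules at B3LYP-D3(BJ)/def2-TZVP//B3LYP-D3(BJ)/def2-SVP in the gas phase lies 0.3 kcal/mol over the calculated value and counts as a hit. From end to end, the step has a reaction energy of -46.7 kcal/mol in electronic energy between the separate, relaxed molecules of the two sides at B3LYP-D3(BJ)/def2-TZVP//B3LYP-D3(BJ)/def2-SVP in the gas phase.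

Where does the transferred oxygen stand at the saddle point? The optimised structure has C6-O4 at 2.02 Å at the transition state. The forecast of 2.05 Å for C6-O4 is 0.03 Å longer than the calculated value and counts as a hit. Beside it stands C8-O4 at 2.08 Å. On the product side, the calculation has C8-O4 at 1.43 Å at the product end of the path and C6-O4 at 1.43 Å.

How far has the proton moved? The path starts from O4-H4 at 0.99 Å at the reactant end of the path, and the saddle point has O4-H4 at 1.02 Å at the transition state. The forecast of 1.01 Å for O4-H4 is 0.01 Å shorter than the calculated value and counts as a hit. The contact to the receiving oxygen is H4-O3 at 1.59 Å. The peroxide bond shows O4-O1 at 1.42 Å at the reactant end of the path and O4-O1 at 1.83 Å at the transition state.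

The electronic side of the step can now be read. The bond orders are of Wiberg's kind, in the IAO basis and the charges are IAO charges, at B3LYP-D3(BJ)/def2-SVP. Which way does charge move? The gap from the HOMO of partner B to the LUMO of partner A at B3LYP-D3(BJ)/def2-SVP, 7.5 eV, is larger than the gap from the HOMO of partner A to the LUMO of partner B at B3LYP-D3(BJ)/def2-SVP, 4.9 eV. Partner A has given up 0.32 e of charge at the transition state, and partner B has taken up 0.32 e of charge at the transition state. On the oxygen that departs from O4, the calculation has -0.15 e on O1 at the reactant end of the path and -0.34 e on O1 at the transition state.

How far has each bond come? The path runs in one stage. The bond order of C8-O4 at the transition state, 0.32, and that of C6-O4, 0.32, are about the same. C8-O4 has made 35% of its change in bond order at the transition state, and C6-O4 has made 35% of its change in bond order. O4-O1 has made 47% of its change in bond order. H4-O3 has made 17% of its change in bond order, and O4-H4 has made 13% of its change in bond order. On average the several forming and breaking bonds stand at 29% of their change in bond order, with a synchronicity of 0.76 at the transition state. The blind forecast that the transition state would be early holds: this is an early transition state.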